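`C/[N:3]=[C:5](C)/[C:7](C)=[CH:1]\N`

Which bonds have to be made and broken when this open chain closes up into a ring?

The bonds in question lie among C1, N3, C5 and C7 in `C/[N:3]=[C:5](C)/[C:7](C)=[CH:1]\N>>C[N:3]1[CH:1](N)[C:7](C)=[C:5]1C`. The steps classed with this one are steps that start from one molecule, taken from a public data set and computed anew; they share one pattern of bonds with it: a carbon-nitrogen bond forms, a carbon-carbon single bond becomes a double bond, a carbon-carbon double bond becomes a single bond and a carbon-nitrogen double bond becomes a single bond. Of a structure only the changing bonds, and which of them have an atom in common, decide on membership; 9 non-hydrogen atoms is the largest member's size.

The one bond to be made is C1-N3, and the other three bonds in play change their order, so none has to be broken outright. The reactant is an open chain that runs N3, C5, C7, C1, with a double bond at C5-N3, a single bond at C5-C7 and a double bond at C7-C1. N3 is an imine nitrogen, and beyond its double bond to C5 and its lone link along the chain it bears only a methyl group. C5 and C7 each carry a methyl group. C1, at the other end of the chain, bears one hydrogen and an amino group. The two chain ends, N3 and C1, are the atoms that join. C1-N3 forms between them, C7-C1 drops to a single bond, C5-N3 drops to a single bond, and C5-C7 rises to a double bond. The product holds a ring of four atoms: C1 is now a saturated ring carbon with its hydrogen and amino group, and N3 is a ring nitrogen with three single bonds.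

In this class one molecule passes through the saddle point; its barriers here are measured from the minimum at the reactant end of the path, at B3LYP-D3(BJ)/def2-SVP, gas phase, on that level's own geometries and harmonic frequencies. At absolute zero the vibrations still hold energy, the zero-point energy; its change up to the saddle point corrects the electronic barrier. -1.5 kcal/mol: that is the correction of this step, whose barrier is 48.7 kcal/mol in electronic energy and 47.2 kcal/mol with zero-point energy. Over 212 counted steps of the class: a median correction of -1.3 kcal/mol, -2.0 kcal/mol to -0.8 kcal/mol for four in five; this step's correction lies inside that range. With only the electronic barrier of a further step in hand: take off 1.3 kcal/mol, keep 0.7 kcal/mol as margin; at least four of five counted steps lay inside. What the median correction gives here, 47.4 kcal/mol, misses the computed 47.2 kcal/mol by 0.2 kcal/mol: inside the margin.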